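Which bonds have to be made and broken here, and between which labelled atoms? Read them off the reaction as drawn: `CC(C)(C)[CH:2]=[N+:7]=[N-:6].CO[C:3]#[CH:4]>>CO[C:3]1=[CH:4][N:6]=[N:7][C@@H:2]1C(C)(C)C`. The step drawn here, read from left to right, is a 1,3-dipolar cycloaddition of a diazo compound to an alkyne.

You have two bonds to make, C2-C3 and N6-C4, and none to break. What, then, becomes of the multiple bonds you start with? C2-N7 drops to a single bond, and C3-C4 drops from a triple to a double bond. Now look at each partner. In the diazo compound, C2 carries one hydrogen and a tert-butyl group, N7 carries a formal positive charge, and the terminal N6 carries a formal negative charge. In the alkyne, C3 carries a methoxy group through its oxygen, and C4 carries one hydrogen. Which end meets which? The drawing pairs the methoxy carbon with the tert-butyl carbon, and the hydrogen-bearing alkyne carbon with the terminal nitrogen. And what do you get on the right? You get a ring of five atoms, in which neither nitrogen carries a formal charge and C2 is drawn as a stereocentre.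

Barriers are told in electronic energy, at B3LYP-D3(BJ)/def2-SVP; a solvent model enters by single points alone, on the geometries optimised in the gas phase; barriers are heights above the separated molecules. This step's barrier stands at 8.8 kcal/mol in the gas phase and at 10.1 kcal/mol in a conductor-like polarizable continuum model of toluene; the shift with the change of medium is +1.3 kcal/mol. Across the 739 steps counted in this class, the shift of the barrier has +1.0 kcal/mol as its median and +0.1 kcal/mol to +1.7 kcal/mol as the span of eight in ten; this step belongs to those counted and lies within that span. If a further step of this class is in question, the barrier in the conductor-like model of toluene is estimated as the one in the gas phase plus 1.0 kcal/mol, plus or minus 0.9 kcal/mol, the farthest that the span runs from its median; the margin speaks of the shift alone and leaves open whether the continuum model is right; at 0.9 kcal/mol the margin is over half of the median's 1.0 kcal/mol: the rule says which way the barrier shifts rather than how far. On the present step 8.8 kcal/mol plus 1.0 kcal/mol comes out at 9.8 kcal/mol; the barrier computed in the conductor-like model of toluene is 10.1 kcal/mol; the gap, 0.3 kcal/mol, lies inside the margin; had nothing been added, 1.3 kcal/mol would lie between the two.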